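The bonds to make stand in `Cl/[CH:1]=[CH:2]/[CH:5]=[CH2:6].c1cc(C[CH:3]=[O:8])ccn1>>Cl[C@H:1]1[CH:2]=[CH:5][CH2:6][C@@H:3](Cc2ccncc2)[O:8]1`: C6-C3 and C1-O8 form. Nothing breaks outright. C3-O8 drops to a single bond. C6-C5 and C2-C1 drop to single bonds. C5-C2 rises to a double bond. I check the partners. The diene is `Cl/[CH:1]=[CH:2]/[CH:5]=[CH2:6]`, and C1 carries the chlorine. The aldehyde is `c1cc(C[CH:3]=[O:8])ccn1`, and C3 carries a methylene group that leads to the pyridine ring. That settles one pairing, the one named meta.

The diene has two ends, and each can take either aldehyde atom. Swap them and I get `Cl/[CH:1]=[CH:2]/[CH:5]=[CH2:6].c1cc(C[CH:3]=[O:8])ccn1>>Cl[C@@H:1]1[CH:2]=[CH:5][CH2:6][O:8][C@@H:3]1Cc1ccncc1`. Now C1-C3 and C6-O8 form. That is the pairing named ortho. On every path the reacting atoms form a ring of six atoms at the transition state.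

Each pairing also comes in two shapes, endo and exo. On the meta side the products are `Cl[C@H]1C=CC[C@@H](Cc2ccncc2)O1` for endo and `Cl[C@@H]1C=CC[C@@H](Cc2ccncc2)O1` for exo. On the ortho side they are `Cl[C@@H]1C=CCO[C@@H]1Cc1ccncc1` for endo and `Cl[C@H]1C=CCO[C@@H]1Cc1ccncc1` for exo. Within each pair the drawings differ in the configuration at the chlorine-bearing carbon. That makes four paths: endo meta, endo ortho, exo ortho, exo meta.

I have three questions. How far have the new bonds come at each transition state? How high is each barrier? Do any two paths separate, and which?

I fix my terms for the bonds and atoms: by bond order is meant the Wiberg bond order in the IAO basis, by charge the IAO charge, at B3LYP-D3(BJ)/def2-SVP. I take the endo meta path now. The two forming bonds have made 39% of their change in bond order on average at the transition state of the endo meta path. At the diene ends I read C6 with a charge of -0.29 e and C1 with a charge of -0.03 e. Which new bond has moved on further? At the transition state of the endo meta path, C1-O8 is less advanced than C6-C3.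

The endo ortho path is next. The two forming bonds have made 42% of their change in bond order on average at the transition state of the endo ortho path. Its diene ends show C1 with a charge of -0.17 e and C6 with a charge of -0.12 e.

I turn to the exo ortho path. The two forming bonds have made 42% of their change in bond order on average at the transition state of the exo ortho path. Here I read C1 with a charge of -0.16 e and C6 with a charge of -0.11 e.

That leaves the exo meta path. The two forming bonds have made 40% of their change in bond order on average at the transition state of the exo meta path. Its diene ends show C6 with a charge of -0.30 e and C1 with a charge of -0.01 e. I ask the same question about its new bonds. C6-C3 is further along than C1-O8 at the transition state of the exo meta path.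

Now the heights. Unless the sentence names something else, read every energy as electronic energy at ωB97M-V/def2-TZVP on geometries from B3LYP-D3(BJ)/def2-SVP in the gas phase and every barrier as measured from the separated molecules. The calculation gives a 21.9 kcal/mol barrier in electronic energy above the separated molecules at ωB97M-V/def2-TZVP//B3LYP-D3(BJ)/def2-SVP in the gas phase on the endo meta path. Next comes a 23.1 kcal/mol barrier in electronic energy above the separated molecules at ωB97M-V/def2-TZVP//B3LYP-D3(BJ)/def2-SVP in the gas phase on the endo ortho path. Then I have a 23.6 kcal/mol barrier in electronic energy above the separated molecules at ωB97M-V/def2-TZVP//B3LYP-D3(BJ)/def2-SVP in the gas phase on the exo ortho path. The fourth value is a 22.6 kcal/mol barrier in electronic energy above the separated molecules at ωB97M-V/def2-TZVP//B3LYP-D3(BJ)/def2-SVP in the gas phase on the exo meta path.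

Do the two meta paths separate? The barrier in electronic energy above the separated molecules at ωB97M-V/def2-TZVP//B3LYP-D3(BJ)/def2-SVP in the gas phase of the endo meta path and that of the exo meta path lie 0.7 kcal/mol apart, which counts as about the same. The endo meta path and the exo meta path lie too close to name a winner. I set the endo meta path beside each ortho path. From the endo ortho path to the endo meta path the barrier in electronic energy above the separated molecules at ωB97M-V/def2-TZVP//B3LYP-D3(BJ)/def2-SVP in the gas phase goes down by 1.2 kcal/mol, from 23.1 kcal/mol to 21.9 kcal/mol. From the exo ortho path to the endo meta path the barrier in electronic energy above the separated molecules at ωB97M-V/def2-TZVP//B3LYP-D3(BJ)/def2-SVP in the gas phase goes down by 1.7 kcal/mol, from 23.6 kcal/mol to 21.9 kcal/mol. I do the same for the exo meta path. The barrier in electronic energy above the separated molecules at ωB97M-V/def2-TZVP//B3LYP-D3(BJ)/def2-SVP in the gas phase on the exo meta path, 22.6 kcal/mol, and that on the endo ortho path, 23.1 kcal/mol, are about the same. The barrier in electronic energy above the separated molecules at ωB97M-V/def2-TZVP//B3LYP-D3(BJ)/def2-SVP in the gas phase on the exo ortho path, 23.6 kcal/mol, and that on the exo meta path, 22.6 kcal/mol, are about the same.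

What sets the transition states apart? I start with how evenly the two new bonds grow. In rising order of the synchronicity at the transition state: the endo meta path, 0.65; the exo meta path, 0.75; the endo ortho path, 0.91, and the exo ortho path, 0.92, about the same. Where on the path does each transition state sit? For the meta pairing, the transition state of the endo meta path is early, and the transition state of the exo meta path is early. For the ortho pairing, the transition state of the endo ortho path is central, and the transition state of the exo ortho path is central.

One question remains: what do the four ring closures give back overall? In rising order of the reaction energy in electronic energy between the separate, relaxed molecules of the two sides at ωB97M-V/def2-TZVP//B3LYP-D3(BJ)/def2-SVP in the gas phase: the exo meta path, -34.2 kcal/mol; the exo ortho path, -30.7 kcal/mol, and the endo meta path, -30.2 kcal/mol, and the endo ortho path, -29.8 kcal/mol, about the same.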